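Which atoms make up the ring in which the bonds change? The drawing has to answer that before anything else: `COC(=O)[C:1](C#N)=[N+:7]=[N-:5].CN(C)[C:2]#[N:6]>>COC(=O)[C@:1]1(C#N)[N:7]=[N:5][N:6]=[C:2]1N(C)C`. C1, N7 and N5 come from the diazo compound, and C2 and N6 come from the cyano group of the second molecule, so the reacting atoms at the transition state form a ring of five atoms. As drawn, from left to right, this step is a 1,3-dipolar cycloaddition of a diazo compound to a cyano group. Two bonds form, C1-C2 and N5-N6. C1-N7 drops to a single bond. C2-N6 is drawn triple on the left and double on the right. C1 keeps its ester group and its cyano group, and C2 keeps its dimethylamino group.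

What has to be known next? The saddle point and the minima on both sides were optimised at B3LYP-D3(BJ)/def2-SVP, and every other level is a single point on those geometries. How high is the barrier on that footing? What does each single point give for this same saddle point? And how far does each of those numbers lie from the first one?

Here the level is B3LYP-D3(BJ)/def2-SVP in the gas phase, energies are told in electronic energy and a barrier is measured from the separated molecules, save where something else is named. The calculation gives a 22.9 kcal/mol barrier in electronic energy above the separated molecules at B3LYP-D3(BJ)/def2-SVP in the gas phase.

Now the single points, one functional after another. The first of them brings a 29.6 kcal/mol barrier in electronic energy above the separated molecules at B3LYP/6-31G(d)//B3LYP-D3(BJ)/def2-SVP in the gas phase. Three single points share one functional and differ in basis set. Those three bring a 26.0 kcal/mol barrier in electronic energy above the separated molecules at M06-2X/6-31G(d)//B3LYP-D3(BJ)/def2-SVP in the gas phase, then a 28.9 kcal/mol barrier in electronic energy above the separated molecules at M06-2X/6-311+G(d,p)//B3LYP-D3(BJ)/def2-SVP in the gas phase, then a 31.2 kcal/mol barrier in electronic energy above the separated molecules at M06-2X/def2-TZVP//B3LYP-D3(BJ)/def2-SVP in the gas phase. The remaining single point brings a 28.3 kcal/mol barrier in electronic energy above the separated molecules at ωB97M-V/def2-TZVP//B3LYP-D3(BJ)/def2-SVP in the gas phase.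

A barrier leaves one thing open: what separates the two sides of the reaction as drawn? The starting entry here is a -11.6 kcal/mol reaction energy in electronic energy between the separate, relaxed molecules of the two sides at B3LYP-D3(BJ)/def2-SVP in the gas phase. In the same order, next comes a -5.9 kcal/mol reaction energy in electronic energy between the separate, relaxed molecules of the two sides at B3LYP/6-31G(d)//B3LYP-D3(BJ)/def2-SVP in the gas phase. The three single points that share a functional bring a -14.7 kcal/mol reaction energy in electronic energy between the separate, relaxed molecules of the two sides at M06-2X/6-31G(d)//B3LYP-D3(BJ)/def2-SVP in the gas phase, then a -9.6 kcal/mol reaction energy in electronic energy between the separate, relaxed molecules of the two sides at M06-2X/6-311+G(d,p)//B3LYP-D3(BJ)/def2-SVP in the gas phase, then a -7.7 kcal/mol reaction energy in electronic energy between the separate, relaxed molecules of the two sides at M06-2X/def2-TZVP//B3LYP-D3(BJ)/def2-SVP in the gas phase. The remaining one brings a -13.0 kcal/mol reaction energy in electronic energy between the separate, relaxed molecules of the two sides at ωB97M-V/def2-TZVP//B3LYP-D3(BJ)/def2-SVP in the gas phase.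

The last question concerns the barrier alone, taken single point by single point. Beginning in the same place, in electronic energy in the gas phase, the change from B3LYP-D3(BJ)/def2-SVP to B3LYP/6-31G(d)//B3LYP-D3(BJ)/def2-SVP raises the barrier, counted from the separated molecules, by 6.7 kcal/mol. Turning to the three that share a functional, in electronic energy in the gas phase, the change from B3LYP-D3(BJ)/def2-SVP to M06-2X/6-31G(d)//B3LYP-D3(BJ)/def2-SVP raises the barrier, counted from the separated molecules, by 3.1 kcal/mol. With the next basis set, in electronic energy in the gas phase, the change from B3LYP-D3(BJ)/def2-SVP to M06-2X/6-311+G(d,p)//B3LYP-D3(BJ)/def2-SVP raises the barrier, counted from the separated molecules, by 6.0 kcal/mol. With the third, in electronic energy in the gas phase, the change from B3LYP-D3(BJ)/def2-SVP to M06-2X/def2-TZVP//B3LYP-D3(BJ)/def2-SVP raises the barrier, counted from the separated molecules, by 8.3 kcal/mol. Finally, in electronic energy in the gas phase, the change from B3LYP-D3(BJ)/def2-SVP to ωB97M-V/def2-TZVP//B3LYP-D3(BJ)/def2-SVP raises the barrier, counted from the separated molecules, by 5.4 kcal/mol.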